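`C[C:4]1(C)[C:9](=O)[O:8][C@@H:1]1C1OCCO1`

On one path C4-C9 breaks and C1-O8 breaks, while C4-C1 rises to a double bond and O8-C9 rises to a double bond. On the other path C4-C1 breaks and O8-C9 breaks, while C4-C9 rises to a double bond and C1-O8 rises to a double bond. All four of these bonds belong to one ring, and nothing outside it has to change.

The starting structure is `C[C:4]1(C)[C:9](=O)[O:8][C@@H:1]1C1OCCO1`. Its four-membered ring holds C1, C4, C9 and O8. C4 carries two methyl groups, C9 carries the carbonyl oxygen, and C1 carries a five-membered ring with two oxygen atoms of its own. No bond has to form between atoms that were apart at the start: each path breaks two opposite bonds of the ring, and the two that stay become double bonds.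

The first path is the loss of carbon dioxide, `C[C:4]1(C)[C:9](=O)[O:8][C@@H:1]1C1OCCO1>>C[C:4](C)=[CH:1]C1OCCO1.O=[C:9]=[O:8]`. It leaves the alkene `CC(C)=CC1OCCO1` beside `O=C=O`. The second is the loss of a ketene, `C[C:4]1(C)[C:9](=O)[O:8][C@H:1]1C1OCCO1>>C[C:4](C)=[C:9]=O.C1COC([CH:1]=[O:8])O1`. It leaves `CC(C)=C=O` beside the aldehyde `O=CC1OCCO1`. The starting structures drawn for the two paths are mirror images, and either enantiomer can take either path.

Drawing the two forks settles nothing about them. What has to be known? Where does each path end, how high is its saddle point, and what does each saddle point look like when its bonds are partly broken? Each of these needs a number, and no number means anything until its terms are clear.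

Start with the bonds, and with the scale used for them: the bond orders are of Wiberg's kind, in the IAO basis and the charges are IAO charges, at B3LYP-D3(BJ)/def2-SVP. How far have C4-C9 and C1-O8 gone at the saddle point of the carbon dioxide path? There, the two breaking bonds have made 60% of their change in bond order on average at the transition state of the loss of carbon dioxide path. An average can hide an uneven pair, so the two bonds need a separate look. The optimised structure has a synchronicity of 0.71 at the transition state of the loss of carbon dioxide path, and C1-O8 is further along than C4-C9 at the transition state of the loss of carbon dioxide path.

Now the ketene path, with C4-C1 and O8-C9 as its breaking bonds. The same two questions apply. At this saddle point, the two breaking bonds have made 68% of their change in bond order on average at the transition state of the loss of a ketene path. The pair shows a synchronicity of 0.92 at the transition state of the loss of a ketene path. Where do the two saddle points stand between the ring and the products? In the calculation, the transition state is late in both paths.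

Energies come next, and they need a common footing: barriers are counted from the reactant at its lowest located minimum; unless something else is named they are given in electronic energy, in the gas phase, at ωB97M-V/def2-TZVP//B3LYP-D3(BJ)/def2-SVP. Where does each path end? The carbon dioxide side comes to a reaction energy on the loss of carbon dioxide path of -7.2 kcal/mol in electronic energy between the separate, relaxed molecules of the two sides at ωB97M-V/def2-TZVP//B3LYP-D3(BJ)/def2-SVP in the gas phase. The ketene side comes to a reaction energy on the loss of a ketene path of 40.3 kcal/mol in electronic energy between the separate, relaxed molecules of the two sides at ωB97M-V/def2-TZVP//B3LYP-D3(BJ)/def2-SVP in the gas phase. These figures describe the ends of the paths and leave the saddle points open.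

How high, then, are the two saddle points above the common zero? Going from the loss of a ketene path to the loss of carbon dioxide path lowers the barrier in electronic energy above the reactant at its lowest located minimum at ωB97M-V/def2-TZVP//B3LYP-D3(BJ)/def2-SVP in the gas phase by 19.0 kcal/mol, from 63.0 kcal/mol to 44.0 kcal/mol. With both barriers in hand, the loss of carbon dioxide path is favoured over the loss of a ketene path, of the paths computed. A sceptic wants a second reading of the same two saddle points, and the calculation has one: the barrier in electronic energy above the reactant at its lowest located minimum at B3LYP-D3(BJ)/def2-SVP in the gas phase on the loss of carbon dioxide path, 38.9 kcal/mol, is lower than that on the loss of a ketene path, 59.9 kcal/mol.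

What sets the two transition states apart? The charges on the four ring atoms can be set side by side, one atom at a time. What happens at C1, the carbon that carries the five-membered ring? The charge on C1 at the transition state of the loss of a ketene path, 0.22 e, is more positive than that at the transition state of the loss of carbon dioxide path, 0.07 e. And at O8, the ring oxygen between C1 and C9? The charge on O8 at the transition state of the loss of a ketene path, -0.50 e, is more positive than that at the transition state of the loss of carbon dioxide path, -0.53 e. C4, the carbon with the two methyl groups, comes next. The charge on C4 at the transition state of the loss of carbon dioxide path, -0.06 e, is more positive than that at the transition state of the loss of a ketene path, -0.09 e. That leaves C9, the carbonyl carbon. The charge on C9 at the transition state of the loss of a ketene path, 0.47 e, is more negative than that at the transition state of the loss of carbon dioxide path, 0.58 e.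

Does the barrier in this pair go along with the charge on C9 at the transition state?

In this pair the lower barrier in electronic energy above the reactant at its lowest located minimum at ωB97M-V/def2-TZVP//B3LYP-D3(BJ)/def2-SVP in the gas phase goes with the more positive charge on C9 at the transition state.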